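Start with what you can read off the drawing, the groups that sit on the reacting atoms: `C=[C:1](N)/[N:6]=[C:4](/N)[N:2](C)C>>C=[C:1](N)[N:2](C)C.N[C:4]#[N:6]`. In this step, as in every member of its class, a carbon-nitrogen bond forms, two carbon-nitrogen bonds break and a carbon-nitrogen double bond becomes a triple bond; the members are steps that start from one molecule, all from a public data set and recomputed here. For the class it counts which bonds change and which of them share an atom, nothing else in the molecule; no member has more than 9 non-hydrogen atoms.

What sits on the reacting atoms, then? C1 carries a methylene end and an amino group, and a single bond ties it to N6. N6 is the imine nitrogen of a guanidine, joined to C4 by a double bond. C4 carries an amino group beside N2, and N2 is a tertiary nitrogen with two methyl groups. Read along the chain and you meet the reacting atoms in the sequence C1, N6, C4, N2.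

Which bonds change? N2-C1 forms, C1-N6 breaks and N2-C4 breaks, while C4-N6, a double bond as drawn, rises to a triple bond. What shape do the reacting atoms take at the saddle point? C1, N2, C4 and N6 form a ring of four atoms there.

And what is new in the products? You began with one molecule and you end with two. One is an alkene in which C1 now bears N2 with its methyl groups. The other is cyanamide, in which C4 now bears its amino group and a triple bond to N6.

In this class one molecule passes through the saddle point; level, geometries and harmonic frequencies: B3LYP-D3(BJ)/def2-SVP, gas phase; both barriers count from the minimum at the reactant end of the path. Vibrations keep half a quantum each even at absolute zero: the zero-point energy; its change on the way to the saddle point goes into the barrier. For this step the calculation gives 77.7 kcal/mol in electronic energy and 75.5 kcal/mol with zero-point energy: its correction is -2.2 kcal/mol. In the 36 steps counted for this class the median correction is -2.2 kcal/mol, four in five from -2.9 kcal/mol to -1.9 kcal/mol; this step's correction lies inside that range. Taking 2.2 kcal/mol off the electronic barrier of each of these steps gave the one with zero-point energy to within 0.7 kcal/mol in at least four cases in five: the margin to keep. Applied here the rule yields 75.5 kcal/mol, the calculation 75.5 kcal/mol; that leaves 0.0 kcal/mol, which is inside the margin.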